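In the reaction as drawn, `CC[C:2]#[N+:1][CH2-:7].C[C:8]#[C:5]C(F)F>>CC[C:2]1=[N:1][CH2:7][C:8](C)=[C:5]1C(F)F`, an ethyl group sits on C2, and N1 links C2 to C7, a methylene end that carries the formal negative charge against the formal positive charge on N1. On the other partner, C8 carries a methyl group and C5 a difluoromethyl group, and these two carbons share a triple bond. Two bonds form, C2-C5 and C7-C8, and they close a five-membered ring of C2, N1, C7, C8 and C5. In the drawn product, C5 and C8 share a double bond, as do C2 and N1.

As drawn, from left to right, this step is a 1,3-dipolar cycloaddition of a nitrile ylide to an alkyne.

From these structures, the forecaster reasoned that the highest occupied orbital of the ylide lies high in energy and that such a dipole would react best with an electron-poor partner. The forecaster thought the difluoromethyl group would lower the empty orbital of the alkyne somewhat. The methyl group should push slightly the other way. The forecaster judged the alkyne mildly activated on balance. The stiffness of the triple bond should make an alkyne a poorer partner than an alkene. For the overall energy change, the forecaster reasoned that exchanging the pi bonds of a charge-separated dipole and the alkyne for two new sigma bonds should release much energy. It also argued that a neutral ring formed from a charge-separated species would bring a strong stabilisation.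

The first question is the height of the climb. For what follows, energies are given in electronic energy at ωB97M-V/def2-TZVP//B3LYP-D3(BJ)/def2-SVP in the gas phase and a barrier is counted from the complex of the two partners, unless something else is named. The saddle point carries a 9.5 kcal/mol barrier at ωB97M-V/def2-TZVP//B3LYP-D3(BJ)/def2-SVP in the gas phase, in electronic energy, above the complex of the two partners. The blind forecast of 12.0 kcal/mol for the barrier in electronic energy above the complex of the two partners at ωB97M-V/def2-TZVP//B3LYP-D3(BJ)/def2-SVP in the gas phase proved 2.5 kcal/mol too high.

Zero-point energy is the vibrational energy that a molecule keeps even in its lowest state, at a minimum and at a saddle point alike. With that term included, the calculation reports a 9.7 kcal/mol barrier at ωB97M-V/def2-TZVP//B3LYP-D3(BJ)/def2-SVP in the gas phase, in electronic energy with zero-point energy, above the complex of the two partners. Enthalpy comes next, with an 8.8 kcal/mol barrier at ωB97M-V/def2-TZVP//B3LYP-D3(BJ)/def2-SVP in the gas phase, in enthalpy, above the complex of the two partners. The harmonic treatment of free energy brings a 12.5 kcal/mol barrier at ωB97M-V/def2-TZVP//B3LYP-D3(BJ)/def2-SVP in the gas phase, in free energy (harmonic, 1 atm), above the complex of the two partners. Handling the low modes after Grimme brings an 11.2 kcal/mol barrier at ωB97M-V/def2-TZVP//B3LYP-D3(BJ)/def2-SVP in the gas phase, in free energy (low modes after Grimme, 1 atm), above the complex of the two partners. For the other standard state, the harmonic treatment shows a 12.5 kcal/mol barrier at ωB97M-V/def2-TZVP//B3LYP-D3(BJ)/def2-SVP in the gas phase, in free energy (harmonic, 1 M), above the complex of the two partners. That standard state, taken with the low modes after Grimme, carries an 11.2 kcal/mol barrier at ωB97M-V/def2-TZVP//B3LYP-D3(BJ)/def2-SVP in the gas phase, in free energy (low modes after Grimme, 1 M), above the complex of the two partners.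

The path then leads to the ring. The step ends with a reaction energy of -88.7 kcal/mol at B3LYP-D3(BJ)/def2-SVP in the gas phase, in electronic energy, between the minima at the two ends of the path. The path closes with a reaction energy of -93.8 kcal/mol at ωB97M-V/def2-TZVP//B3LYP-D3(BJ)/def2-SVP in the gas phase, in electronic energy, between the minima at the two ends of the path. The blind forecast of -65.0 kcal/mol for the reaction energy in electronic energy between the minima at the two ends of the path at ωB97M-V/def2-TZVP//B3LYP-D3(BJ)/def2-SVP in the gas phase proved 28.8 kcal/mol too high.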